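Question: how high is the barrier of this step, and what is to be allowed for on a next step of its class? The step is `C[C:5](=[CH2:1])[CH2:2][CH2:4][CH3:8]>>C[C:5]([CH3:1])=[CH2:2].[CH2:8]=[CH2:4]`: C5 of the alkene carries a methyl group and the chain carbon C2 beside its double bond to the methylene end C1, C2 and C4 are methylene groups, and C8, at the chain end, is a methyl group with H8 as one of its hydrogens. In this step, as in every member of its class, a carbon-hydrogen bond forms, a carbon-carbon bond breaks, a carbon-hydrogen bond breaks, two carbon-carbon single bonds become double bonds and a carbon-carbon double bond becomes a single bond; the members are steps that start from one molecule, all from two public data sets and recomputed here. For the class it counts which bonds change and which of them share an atom, nothing else in the molecule; no member has more than 10 non-hydrogen atoms. The reactant `[CH2:1]=[C:5](C)[CH2:2][CH2:4][CH3:8]` is a single open-chain alkene with a backbone of five carbons, C1, C5, C2, C4 and C8. H8 passes from C8 to C1: the C8-H8 bond breaks and the C1-H8 bond forms, which makes C1 a new methyl group. The C4-C2 bond breaks, which cuts the backbone into two molecules. C4-C8 rises to a double bond, and ethene `C=C` is the two-carbon product. C1-C5 drops to a single bond and C5-C2 rises to a double bond, and the other product is isobutene `[CH2:2]=[C:5](C)[CH3:1]`, with C5 now bearing two methyl groups and the methylene end C2. At the saddle point the reacting atoms form a ring of six atoms. Barriers from the minimum at the reactant end of the path, in electronic energy, in the gas phase, on geometries optimised at B3LYP-D3(BJ)/def2-SVP. 55.4 kcal/mol at B3LYP-D3(BJ)/def2-SVP, 61.1 kcal/mol at ωB97M-V/def2-TZVP: this step's barrier moves by +5.7 kcal/mol between the two. Among the 50 steps of its class computed alike the median move is +6.9 kcal/mol; between +5.2 kcal/mol and +10.1 kcal/mol lie eight of ten: this step lies inside that span. An estimate for a next step of the class computed alike: its barrier at B3LYP-D3(BJ)/def2-SVP and the class's median on top, 3.2 kcal/mol either way, for the barrier at ωB97M-V/def2-TZVP; eight of ten or more of the counted steps bear that out. Taken as it is, this step's barrier at B3LYP-D3(BJ)/def2-SVP misses the one at ωB97M-V/def2-TZVP by 5.7 kcal/mol; the sum with the median, 62.3 kcal/mol, is 1.2 kcal/mol off, within the allowance. This step is one of the 50 steps counted.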